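Which bonds change in this step, and how high is its barrier? I start from the drawing: `C=C[C:6]#[N+:8][O-:2].C1CC[C:4](=[O:7])C1>>C=C[C:6]1=[N:8][O:2][C:4]2(CCCC2)[O:7]1`. The step drawn here, read from left to right, is a 1,3-dipolar cycloaddition of a nitrile oxide to a carbonyl group. Partner A is `C=C[C:6]#[N+:8][O-:2]`, which bears O2, C6 and N8, and partner B is `[O:7]=[C:4]1CCCC1`, which bears C4 and O7.

I read the labels now. In partner A, a vinyl group stands on C6, and C6 is triply bonded to N8. N8 carries a positive formal charge and O2 a negative one. Partner B is a five-membered carbocycle, and its ring carbon C4 is double-bonded to O7.

Now the right-hand side. It has a new ring of five atoms: C6, N8, O2, C4 and O7. Two bonds form, C6-O7 and O2-C4. No bond is drawn as breaking. C6-N8 is triple on the left and double on the right. O7-C4 drops to a single bond. C4 ends up in both rings. That is my list of changes, and I commit to it.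

Three questions remain. How long are the new bonds at the saddle point? How far has each come? Does either partner give electrons to the other?

I take the lengths now. The optimised saddle point has C6-O7 at 1.92 Å and O2-C4 at 2.19 Å at the transition state.

Next I turn to progress, and the charges are IAO charges and the bond orders are of Wiberg's kind, in the IAO basis, at B3LYP-D3(BJ)/def2-SVP. The same structure carries a C6-O7 bond order of 0.34 at the transition state and an O2-C4 bond order of 0.27. The bonds drawn in the partners stand there with a C6-N8 bond order of 2.05, an O7-C4 bond order of 1.54 and an N8-O2 bond order of 1.32.

How does that convert into distance along the way? C6-O7 has covered 32% of the way to its product bond order, and O2-C4 has covered 29% of the way to its product bond order. C6-O7 and O2-C4 are about equally far along at the transition state. I also note a synchronicity of 0.95 at the transition state. The transition state is early. Along the path the bonds change in one stage.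

Now the electrons. The calculation assigns a net charge of 0.01 e on partner A at the transition state and a net charge of -0.01 e on partner B at the transition state. Which orbital pair stands closer in energy? The gap from the HOMO of partner B to the LUMO of partner A at B3LYP-D3(BJ)/def2-SVP, 5.0 eV, is smaller than the gap from the HOMO of partner A to the LUMO of partner B at B3LYP-D3(BJ)/def2-SVP, 6.2 eV.

Only the energies are left. What follows is electronic energy at ωB97M-V/def2-TZVP on geometries from B3LYP-D3(BJ)/def2-SVP in the gas phase, with each barrier counted from the complex of the two partners, wherever nothing else is named. How high is the climb? The calculation gives a 19.7 kcal/mol barrier at ωB97M-V/def2-TZVP//B3LYP-D3(BJ)/def2-SVP in the gas phase, in electronic energy, above the complex of the two partners.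

Where does the step end? It ends with a reaction energy of -31.7 kcal/mol at ωB97M-V/def2-TZVP//B3LYP-D3(BJ)/def2-SVP in the gas phase, in electronic energy, between the minima at the two ends of the path.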